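Which groups sit at the reacting atoms? On the imine `[NH:1]=[CH2:8]` only hydrogens do: N1 bears one and C8 bears two, and a double bond joins the two atoms. On the methylated hydroxylamine `CN[O:5][CH3:7]` the reacting atoms are O5 and its methyl carbon C7. The other neighbour of O5 is a nitrogen that carries a hydrogen and a methyl group of its own. The reaction as drawn is `[NH:1]=[CH2:8].CN[O:5][CH3:7]>>CN[O:5][CH2:8][NH:1][CH3:7]`. In this step a carbon-nitrogen bond forms, a carbon-oxygen bond forms, a carbon-oxygen bond breaks and a carbon-nitrogen double bond becomes a single bond; the steps of its class, steps that start from two molecules, taken from a public data set and computed anew, all share this pattern of bonds between the same elements. The sorting looks at the changing bonds and at which of them share an atom, at nothing beyond in the molecules; the members hold up to 10 non-hydrogen atoms.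

Which bonds change, and between which atoms? The methyl carbon C7 passes from oxygen to nitrogen: C7-O5 breaks and C7-N1 forms. O5 takes up the imine carbon in its place: C8-O5 forms, and C8-N1 drops to a single bond.

What is new in the product? N1 now bears a hydrogen, the methyl group C7 and the methylene carbon C8. That methylene carbon links N1 to O5, and the two molecules have become one open chain.

What shape do the reacting atoms take at the saddle point? N1, C8, O5 and C7 form a ring of four atoms there.

Gas phase, electronic energies, barriers from the separated molecules; the geometries come from B3LYP-D3(BJ)/def2-SVP. At B3LYP/def2-SVP this step's barrier is 68.0 kcal/mol, at B3LYP-D3(BJ)/def2-SVP 63.9 kcal/mol: a move by -4.1 kcal/mol. Over 70 steps of the class, computed alike, that change has a median of -5.7 kcal/mol; its middle eight tenths run from -7.2 kcal/mol to -4.4 kcal/mol: this step lies over the upper end of that span. The barrier at B3LYP-D3(BJ)/def2-SVP of a next step computed alike is estimated by its barrier at B3LYP/def2-SVP with the class's median added, give or take 1.5 kcal/mol: eight of ten or more of the counted steps lay inside. With nothing added this step's barriers at B3LYP/def2-SVP and at B3LYP-D3(BJ)/def2-SVP lie 4.1 kcal/mol apart; with the median added the sum reads 62.3 kcal/mol and misses by 1.6 kcal/mol: outside the allowance. This step is one of the 70 steps counted.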